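On the whiteboard we have an allyl aryl ether: a benzene ring with an allyloxy group and, meta to it, a difluoromethyl group. The product is a cyclohexadienone that bears the allyl group on the ring carbon between the carbonyl carbon and the carbon with the difluoromethyl group.

`FC(F)[c:12]1[cH:4][cH:2][cH:5][c:11]([O:13][CH2:8][CH:10]=[CH2:9])[cH:3]1>>FC(F)[C:12]1=[CH:4][CH:2]=[CH:5][C:11](=[O:13])[C@H:3]1[CH2:9][CH:10]=[CH2:8]`

As drawn, one bond forms, C3-C9, and one bond breaks, O13-C8; the calculation finds a chair shape for the transition state.

In e, and in the order reactant end of the path, transition state, product end, the labelled atoms bear these IAO charges, at B3LYP-D3(BJ)/def2-SVP: C3 -0.16, -0.16, -0.16; C11 0.21, 0.27, 0.36; O13 -0.33, -0.44, -0.40; C8 -0.04, -0.15, -0.29; C10 -0.14, -0.16, -0.11; C9 -0.29, -0.20, -0.23; C5 -0.20, -0.18, -0.18; C2 -0.12, -0.13, -0.11; C4 -0.16, -0.15, -0.14; C12 -0.03, -0.03, -0.01.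

O13 is the ether oxygen, which the product shows as the carbonyl oxygen, and C8 is the methylene carbon attached to it, which ends as the terminal carbon of the new vinyl group. For these two atoms we read that on the way to the transition state O13 and C8 have become more negative by 0.11 e and 0.11 e: the two largest such shifts among the labelled atoms.

By the transition state about half of the shift in charge on the labelled atoms has taken place.

Once more in the order reactant end of the path, transition state, product end, the bonds that change have these Wiberg orders (IAO basis, at B3LYP-D3(BJ)/def2-SVP): C3-C9 0.00, 0.37, 0.93; O13-C8 0.94, 0.29, 0.00; C11-O13 1.07, 1.45, 1.81; C8-C10 1.02, 1.52, 1.96; C3-C11 1.35, 1.18, 0.96; C10-C9 1.97, 1.42, 1.04; C12-C3 1.43, 1.23, 1.01; C11-C5 1.37, 1.18, 1.06; C5-C2 1.43, 1.60, 1.75; C2-C4 1.44, 1.28, 1.13; C4-C12 1.38, 1.54, 1.76.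

C3 is the ring carbon with a hydrogen between the two substituted ring carbons, and C9 is the terminal alkene carbon of the allyl group in the ether. In the computed bond orders, of the bonds that form or break, O13-C8, which breaks, has come furthest at the transition state, 70% of its change in bond order, and C3-C9, which forms, least, 39%.

Over the bonds that form or break (C3-C9 and O13-C8), and not over those that only change their order, the synchronicity at the transition state comes to 0.72; at 1 all of them would have gone through the same share of their change in bond order.

At O13 two of the changing bonds end, one to the ring carbon C11 and one to the allyl group; at C8 two end as well, one to the oxygen and one to the central allyl carbon C10.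

Added up over the changing bonds that end at one atom, the Wiberg orders at the reactant end of the path, at the transition state and at the product end come to: O13 (O13-C8 and C11-O13): 2.01, 1.74, 1.81, at the transition state neither lowest nor highest by as much as 0.10; C8 (O13-C8 and C8-C10): 1.96, 1.81, 1.96, lowest at the transition state.

For the passage of the allyl group from oxygen to the ring carbon we get a barrier of 38.9 kcal/mol in electronic energy above the reactant at its lowest located minimum at ωB97M-V/def2-TZVP//B3LYP-D3(BJ)/def2-SVP in the gas phase.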